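`C/[N:6]=[N+:2](\C)[N-:9]C1CCC1.Cl[C:1]#[CH:8]`

A student asks: what happens to the barrier of this cycloaddition when the cyclobutyl group on N9 is exchanged for a trifluoroacetyl group?

Let us begin with what the drawing shows, taking the cyclobutyl member first: `C/[N:6]=[N+:2](\C)[N-:9]C1CCC1.Cl[C:1]#[CH:8]>>C[N:6]1[N:2](C)[N:9](C2CCC2)[CH:8]=[C:1]1Cl`. The three nitrogens form a chain. N6 at one end bears a methyl group and is drawn double-bonded to N2. N2 in the middle bears a second methyl group and the positive formal charge. N9 at the other end bears the negative formal charge and the cyclobutyl ring. In chloroacetylene, C1 bears the chlorine and C8 bears the hydrogen. N6-C1 forms and N9-C8 forms, so a ring of five atoms closes.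

Now the other member, `C/[N:6]=[N+:2](\C)[N-:9]C(=O)C(F)(F)F`. Its chain and its methyl groups are drawn as before. N9 now bears a carbonyl group, and that carbonyl bears a trifluoromethyl group. The change therefore sits directly on an atom that gains a bond.

The forecaster reasoned that the saturated ring would keep the negative charge on N9. It expected the occupied frontier orbital of that dipole to stay high and to overlap well with the empty orbital of the alkyne. The carbonyl, by contrast, should draw the charge away from N9 and stabilize the separated dipole. The forecaster thought that undoing this stabilization on the way to the transition state would cost distortion energy. It concluded that the cyclobutyl member would have the lower barrier, and it guessed a size for the gap.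

Energies are given in electronic energy at ωB97M-V/def2-TZVP//B3LYP-D3(BJ)/def2-SVP in the gas phase, unless something else is named, and a barrier is counted from the separated molecules. The blind forecast that the cyclobutyl member would have the lower barrier does not hold: the barrier in electronic energy above the separated molecules at ωB97M-V/def2-TZVP//B3LYP-D3(BJ)/def2-SVP in the gas phase for the trifluoroacetyl member, 12.5 kcal/mol, is lower than that for the cyclobutyl member, 15.9 kcal/mol. On the size of the gap, the blind forecast of 4.0 kcal/mol for the gap by which the cyclobutyl member would lie below the other, both barriers taken in electronic energy above the separated molecules at ωB97M-V/def2-TZVP//B3LYP-D3(BJ)/def2-SVP in the gas phase, came out 7.4 kcal/mol too large. Set side by side, the barrier in electronic energy above the separated molecules at ωB97M-V/def2-TZVP//B3LYP-D3(BJ)/def2-SVP in the gas phase of the cyclobutyl member lies 3.4 kcal/mol above that of the trifluoroacetyl member.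

Next we look inside each member's transition state. By bond order is meant the Wiberg bond order in the IAO basis, at B3LYP-D3(BJ)/def2-SVP. The bond to ask about at the changed atom is N9-C8, and its partner at the far end of the chain is N6-C1. N9-C8 and N6-C1 are about equally far along at the transition state of the trifluoroacetyl member. In the other member the same two bonds give this account: at the transition state of the cyclobutyl member, N6-C1 and N9-C8 are about equally far along. Placing the two members next to each other, the two members are about the same in the mean share of their change in bond order that the two forming bonds have made, the share of its change in bond order that N6-C1 has made, the share of its change in bond order that N9-C8 has made and the synchronicity, all at the transition state. As for the position on the path, the transition state is early in both members.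

Then we can ask where the step ends, with the ring closed: the reaction energy in electronic energy between the separate, relaxed molecules of the two sides at ωB97M-V/def2-TZVP//B3LYP-D3(BJ)/def2-SVP in the gas phase for the cyclobutyl member, -60.0 kcal/mol, is higher than that for the trifluoroacetyl member, -66.9 kcal/mol.

Last comes the pair of barriers from the method used for the geometries, where the barrier in electronic energy above the separated molecules at B3LYP-D3(BJ)/def2-SVP in the gas phase for the trifluoroacetyl member, 6.3 kcal/mol, is lower than that for the cyclobutyl member, 11.3 kcal/mol.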